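Question: for the fragmentation `C#[C:5][CH2:8][N:7](O)[C:1](C)=O>>O[N:7]=[CH2:8].C#[C:5][C:1](C)=O`, how high is the barrier, how long are the changing carbon-carbon bonds at the saddle point, and where along the path does the saddle point lie?

On seeing the structures, the forecaster pictured the acetyl carbon passing from nitrogen to the alkyne carbon within one closed array of partial bonds. As drawn, the reactant `C#[C:5][CH2:8][N:7](O)[C:1](C)=O` carries on N7 a hydroxyl group, the acetyl carbon C1 and the methylene carbon C8, and C8 is joined to the alkyne carbon C5. The products are `[CH2:8]=[N:7]O` and `C#[C:5][C:1](C)=O`. To get there, C1-C5 forms, C8-C5 breaks and N7-C1 breaks, while C8-N7 rises to a double bond. The reacting atoms C1, N7, C8 and C5 form a ring of four atoms at the transition state.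

The forecaster reasoned that such a ring would be tight, with no further atom to ease its geometry. It reasoned that the propargylic carbon-carbon bond would be an ordinary single bond with nothing to help its cleavage. The alkyne carbon was expected to have to bend away from its linear arrangement in order to accept the acyl group. The forecaster thought that the hydroxyl group on nitrogen would help through lone-pair donation into the developing imine. It thought too that the acetyl group should migrate readily. Against this, the forecaster judged that the bond between the amide nitrogen and the carbonyl carbon would be strong. From these considerations the forecaster concluded that the barrier should be high.

On the geometry, the forecaster argued that one strong bond would be made while two were broken in a tight cycle, so the saddle point should be balanced between the two ends of the path. The new carbon-carbon bond was expected to be partly made, and the breaking propargylic bond was expected to be stretched but still present. The forecaster assumed that bond making and bond breaking would progress in step, and it guessed a central transition state.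

Now the calculation, beginning with the geometry. In the optimised reactant the propargylic bond appears as C8-C5 at 1.47 Å at the reactant end of the path, and the amide bond as N7-C1 at 1.39 Å. In the product the new bond settles as C1-C5 at 1.47 Å at the product end of the path. The saddle point has a single imaginary frequency of 871i cm-1, and the path runs in one stage. In that structure the forming bond is found as C1-C5 at 1.79 Å at the transition state. On this distance, the forecast of 2.00 Å for C1-C5 is 0.21 Å longer than the calculated value. The breaking carbon-carbon bond stands beside it as C8-C5 at 1.79 Å. The forecast of 2.10 Å for C8-C5 is 0.31 Å longer than the calculated value. The third bond of the ring is N7-C1 at 1.92 Å.

How far have the bonds changed at this point? A word on definitions: the charges are IAO charges and the bond orders are of Wiberg's kind, in the IAO basis, at B3LYP-D3(BJ)/def2-SVP. The computed structure shows C1-C5 with a bond order of 0.54 at the transition state and C8-C5 with a bond order of 0.57. Alongside them come N7-C1 with a bond order of 0.44 and C8-N7 with a bond order of 1.27. Expressed as progress, C1-C5 has covered 52% of the way to its product bond order, and C8-C5 has covered 46% of the way to its product bond order. For the amide bond, N7-C1 has covered 62% of the way to its product bond order. Over the set, the three forming and breaking bonds have made 53% of their change in bond order on average. As to the place of the saddle point on the path, the blind forecast that the transition state would be central holds: the saddle point is central.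

The charges on nitrogen can be set side by side: the calculation assigns a charge of -0.04 e on N7 at the reactant end of the path and a charge of -0.21 e on N7 at the transition state. The acetyl carbon carries a charge of 0.43 e on C1 at the reactant end of the path and a charge of 0.43 e on C1 at the transition state.

The energies remain. By convention, energies are given in electronic energy at ωB97M-V/def2-TZVP//B3LYP-D3(BJ)/def2-SVP in the gas phase, unless something else is named, and a barrier is counted from the minimum at the reactant end of the path. Across the whole step the calculation finds a 22.1 kcal/mol reaction energy in electronic energy between the minima at the two ends of the path at ωB97M-V/def2-TZVP//B3LYP-D3(BJ)/def2-SVP in the gas phase. Two other functionals were applied to the same geometries. One yields a barrier of 85.4 kcal/mol in electronic energy above the minimum at the reactant end of the path at B3LYP-D3(BJ)/def2-SVP in the gas phase. Another yields a barrier of 88.7 kcal/mol in electronic energy above the minimum at the reactant end of the path at M06-2X/def2-TZVP//B3LYP-D3(BJ)/def2-SVP in the gas phase. The answer to the opening question on the height is a barrier of 88.0 kcal/mol in electronic energy above the minimum at the reactant end of the path at ωB97M-V/def2-TZVP//B3LYP-D3(BJ)/def2-SVP in the gas phase. Regarding this height, the blind forecast of 55.0 kcal/mol for the barrier in electronic energy above the minimum at the reactant end of the path at ωB97M-V/def2-TZVP//B3LYP-D3(BJ)/def2-SVP in the gas phase lies 33.0 kcal/mol under the calculated value.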